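Here is the problem as it is set. We take `[H]/[N:8]=[CH:6]/N.CC[C:7](=[NH:9])[CH2:3]C>>C[CH2:3][CH:6](N)[NH2:8].CC[C:7]#[N:9]`, in which the imine `CCC(=N)CC` meets `[H]/N=C/N` and the products are `CCC(N)N` and `CCC#N`. How high is the barrier, and what is the reaction energy? The convention for the answer comes next. The RGD1 data set gives the saddle point and the energies: electronic energies at B3LYP-D3/TZVP in the gas phase, each side as the set optimised it, each molecule on its own. Ours, on the set's geometries, are the bond orders (Wiberg, IAO basis) and the IAO charges, at B3LYP-D3(BJ)/def2-SVP. The set assigned the saddle point to this reaction with a trained classifier, and it reports no path followed from it at a DFT level.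

Now the solution, and we begin by reading the drawn structures. C6-C3 forms and N8-H9 forms. C3-C7 breaks and H9-N9 breaks. What remains around C7 and N9 is drawn as a nitrile in the product, with C7-N9 now a triple bond, and C6-N8 drops from a double to a single bond. The reacting atoms C3, C7, N9, H9, N8 and C6 form a ring of six atoms at the transition state.

What would one say with nothing but these drawings? The forecaster reasoned that handing a saturated carbon from one carbon centre to another is costly, because C3 would have to become roughly five-coordinate with no neighbouring group to stabilise it. It reasoned that the amino group on C6 should make that carbon a poor receiver for the ethyl group. A very high barrier was therefore expected. The forecaster thought that the heavy-atom transfer would shape the geometry, so that C3-C7 should be strongly stretched. It reasoned that N8 is the basic site, so the proton should sit largely on N8 at the saddle point.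

We turn to the height of the climb, where the calculation finds a barrier above the separate reactants that comes to 61.7 kcal/mol. On that height: the blind forecast of 80.0 kcal/mol for the barrier lies 18.3 kcal/mol over the calculated value. For the back reaction we have a reverse barrier above the separate products that comes to 65.5 kcal/mol. Between the two sides stands a reaction energy of -3.9 kcal/mol.

Next we ask where the atoms of the ring stand. The optimised saddle point has 2.55 Å for C6-C3 and 1.06 Å for N8-H9 and 2.21 Å for C3-C7 and 1.71 Å for H9-N9 at the transition state. The forecast of 2.20 Å for C3-C7 is 0.01 Å shorter than the calculated value and counts as a hit. As for the proton, the forecast of 1.10 Å for N8-H9 is 0.04 Å longer than the calculated value and counts as a hit. How far has each bond changed? For the two bonds to carbon, C3-C7 stands at 62% of its change in bond order, and C6-C3 stands at 26% of its change in bond order. Over the whole ring, the four forming and breaking bonds have made 62% of their change in bond order on average.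

Answer: a barrier of 61.7 kcal/mol above the separate reactants at B3LYP-D3/TZVP; a reaction energy of -3.9 kcal/mol at B3LYP-D3/TZVP.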